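Note to self, reading this step off the drawing: `O=S(=O)(c1ccccc1)[N:5]=[N+:7]=[N-:6].C/[CH:9]=[CH:2]\[N+](=O)[O-]>>C[C@@H:9]1[N:5](S(=O)(=O)c2ccccc2)[N:7]=[N:6][C@@H:2]1[N+](=O)[O-]`. On the left, N5 of the azide carries the phenylsulfonyl group, N7 is the central nitrogen and N6 is the free end. On the alkene, C2 carries the nitro group and C9 carries a methyl group. On the right, those two carbons are neighbours in a five-membered ring that also holds all three nitrogens. Two bonds form, N5-C9 and N6-C2. C9-C2 drops to a single bond, and so does N5-N7.

As drawn, from left to right, this step is a 1,3-dipolar cycloaddition of an azide to an alkene.

Before any numbers, the forecast. The forecaster reasoned that the sulfonyl group would make the azide electron-poor. It expected the nitro group to make the alkene a strong acceptor. The forecaster thought the azide's highest occupied orbital would meet the alkene's lowest unoccupied orbital. The forecaster mistook the azide and the alkene for a well-matched pair, though two electron-poor partners are a poor electronic match, and so concluded that they would have an appreciably lowered barrier. The forecaster argued that the reaction energy would come from trading two pi bonds for two sigma bonds. It expected a moderately exothermic ring closure because the azide would lose some stabilisation.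

Now the convention for everything below: what follows is electronic energy at ωB97M-V/def2-TZVP on geometries from B3LYP-D3(BJ)/def2-SVP in the gas phase wherever nothing else is named, with each barrier counted from the separated molecules. The climb comes out as an 18.5 kcal/mol barrier in electronic energy above the separated molecules at ωB97M-V/def2-TZVP//B3LYP-D3(BJ)/def2-SVP in the gas phase. The blind forecast of 17.0 kcal/mol for the barrier in electronic energy above the separated molecules at ωB97M-V/def2-TZVP//B3LYP-D3(BJ)/def2-SVP in the gas phase came out 1.5 kcal/mol too low, which counts as a hit.

Next question: what happens to that one saddle point under other levels? With the saddle point and the minima on both sides kept as optimised at B3LYP-D3(BJ)/def2-SVP, the barrier in electronic energy above the separated molecules in the gas phase comes to 11.7 kcal/mol at B3LYP-D3(BJ)/def2-SVP, 22.2 kcal/mol at B3LYP/6-31G(d), 10.8 kcal/mol at B3LYP-D3(BJ)/6-31G(d), 16.6 kcal/mol at B3LYP-D3(BJ)/def2-TZVP and 18.5 kcal/mol at ωB97M-V/def2-TZVP.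

Three shifts go in my notes, each counted against the level of the geometries. First, going from B3LYP-D3(BJ)/def2-SVP to B3LYP/6-31G(d)//B3LYP-D3(BJ)/def2-SVP, in electronic energy in the gas phase, raises the barrier, counted from the separated molecules, by 10.5 kcal/mol. Next, going from B3LYP-D3(BJ)/def2-SVP to B3LYP-D3(BJ)/6-31G(d)//B3LYP-D3(BJ)/def2-SVP, in electronic energy in the gas phase, moves the barrier, counted from the separated molecules, by 0.9 kcal/mol, which counts as about the same. Then, going from B3LYP-D3(BJ)/def2-SVP to B3LYP-D3(BJ)/def2-TZVP//B3LYP-D3(BJ)/def2-SVP, in electronic energy in the gas phase, raises the barrier, counted from the separated molecules, by 4.9 kcal/mol.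

Solvent shifts go last, four of them. Going from the gas phase to a conductor-like polarizable continuum model of acetonitrile at B3LYP-D3(BJ)/def2-SVP, in electronic energy, raises the barrier, counted from the separated molecules, by 2.2 kcal/mol, and going from the gas phase to the SMD (solvation model based on density) continuum model of acetonitrile at B3LYP-D3(BJ)/def2-SVP, in electronic energy, moves the barrier, counted from the separated molecules, by 0.5 kcal/mol, which counts as about the same. Going from the gas phase to a conductor-like polarizable continuum model of toluene at B3LYP-D3(BJ)/def2-SVP, in electronic energy, raises the barrier, counted from the separated molecules, by 1.2 kcal/mol, and going from the gas phase to the SMD (solvation model based on density) continuum model of toluene at B3LYP-D3(BJ)/def2-SVP, in electronic energy, moves the barrier, counted from the separated molecules, by 0.4 kcal/mol, which counts as about the same.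

Last stop, the ring itself. The path ends with a reaction energy of -20.6 kcal/mol in electronic energy between the minima at the two ends of the path at ωB97M-V/def2-TZVP//B3LYP-D3(BJ)/def2-SVP in the gas phase. The geometry's own level has a reaction energy of -15.5 kcal/mol in electronic energy between the minima at the two ends of the path at B3LYP-D3(BJ)/def2-SVP in the gas phase. The separate molecules give a reaction energy of -27.1 kcal/mol in electronic energy between the separate, relaxed molecules of the two sides at ωB97M-V/def2-TZVP//B3LYP-D3(BJ)/def2-SVP in the gas phase. The blind forecast of -24.0 kcal/mol for the reaction energy in electronic energy between the separate, relaxed molecules of the two sides at ωB97M-V/def2-TZVP//B3LYP-D3(BJ)/def2-SVP in the gas phase came out 3.1 kcal/mol too high.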